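`c1ccc(-[c:5]2[n:1][n:8][n:6](-c3cccnc3)[n:9]2)cc1`

The task is to say what the step below does to the bonds between its labelled atoms, and what each molecule on its two sides is. A phenyl group sits on C5 and a pyridyl group sits on N6 in the reaction `c1ccc(-[c:5]2[n:1][n:8][n:6](-c3cccnc3)[n:9]2)cc1>>c1ccc([C:5]#[N+:9][N-:6]c2cccnc2)cc1.[N:1]#[N:8]`. The step drawn here, read from left to right, is a loss of dinitrogen from a 2-substituted tetrazole to a nitrile imine.

The reactant is one neutral molecule built around a five-membered ring of one carbon and four nitrogens. In that ring, C5 is bonded to N1 and N9, N1 is bonded to N8, and N6 is bonded to N8 and N9. The phenyl group is attached to C5 by one of its ring carbons. The pyridyl group is attached to N6 through the ring carbon meta to the pyridine nitrogen. N1, N8 and N9 carry no substituent.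

Two bonds break: C5-N1 and N6-N8. Their loss opens the ring and divides it into two parts, one holding N1 and N8, the other holding C5, N9 and N6. Neither product contains a bond between atoms that were apart in the reactant.

The product side holds two molecules. One is dinitrogen, with N1 and N8 joined by a triple bond. The other is the nitrile imine, an open chain that runs from the phenyl group through C5 and N9 to N6 and on to the pyridyl group. In this chain, C5 and N9 are joined by a triple bond, and N9 and N6 by a single bond. The chain carries a formal positive charge on N9 and a formal negative charge on N6, and the molecule as a whole is neutral.

By reaction energy is meant the difference between the separate, relaxed molecules of the two sides; the comparison is of electronic energies in the gas phase; the two levels differ in how the energy is computed, not in the structures: the geometries are those of B3LYP-D3(BJ)/def2-SVP. For this step the calculation gives a reaction energy of 15.6 kcal/mol at B3LYP/def2-SVP and of 19.9 kcal/mol at B3LYP-D3(BJ)/def2-SVP; that is a shift of +4.3 kcal/mol. For this class (274 counted steps), the same change of level shifts the reaction energy by +3.6 kcal/mol in the median, by +2.9 kcal/mol to +4.3 kcal/mol in eight of ten; this step is among those counted and lies at the upper end of that span. On a further step of the class, add 3.6 kcal/mol to the value at B3LYP/def2-SVP, and the result estimates that step's reaction energy at B3LYP-D3(BJ)/def2-SVP, give or take 0.7 kcal/mol, that span's farthest reach from its median; it is the shift's spread that the margin measures: how near either level comes to the true value is another matter. For this step the rule yields 15.6 kcal/mol plus 3.6 kcal/mol, that is 19.2 kcal/mol; the value computed at B3LYP-D3(BJ)/def2-SVP is 19.9 kcal/mol; the two values lie 0.7 kcal/mol apart, inside the margin.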